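Which groups sit on the reacting atoms as drawn? The reaction is `C/[N:6]=[N+:9](\C)[N-:4]c1ccc(Br)cc1.Cl[C:3]#[CH:5]>>C[N:6]1[N:9](C)[N:4](c2ccc(Br)cc2)[CH:5]=[C:3]1Cl`. The step drawn here, read from left to right, is a 1,3-dipolar cycloaddition of an azimine to an alkyne.

What does the azimine bring? It has a chain of three nitrogens: N6, N9 and N4. N6 carries a methyl group and is drawn with a double bond to N9. N9, the central nitrogen, carries another methyl group and the formal positive charge. N4 carries the formal negative charge and a phenyl ring with bromine para to N4. The two ends of the chain therefore differ: a methyl group on N6, an aryl ring on N4.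

What does the alkyne bring? It brings two carbons, C3 and C5, joined by a triple bond. C3 carries chlorine and C5 carries hydrogen.

Which atoms are joined? The labels pair N6 with C3 and N4 with C5: N6-C3 forms, and N4-C5 forms. The methyl-bearing end of the chain meets the chlorine-bearing carbon, and the aryl-bearing end meets the hydrogen-bearing carbon. At the saddle point, N6, N9, N4, C5 and C3 form a ring of five atoms.

What happens to the bonds already there? N6-N9 drops to a single bond. C3-C5, a triple bond as drawn, is a double bond in the product. N9-N4 is drawn as a single bond on both sides of the arrow.

What is new in the product? It has a five-membered ring of three nitrogens and two carbons, drawn with no formal charges. Each of the three nitrogens now bears three single bonds.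

The geometries come from B3LYP-D3(BJ)/def2-SVP; the barriers, electronic energies in the gas phase, count from the separated molecules. The barrier of this step: 7.6 kcal/mol at B3LYP-D3(BJ)/def2-SVP; 12.1 kcal/mol at B3LYP-D3(BJ)/def2-TZVP; the move, +4.5 kcal/mol. Over 255 steps of the class, computed alike, that change has a median of +5.2 kcal/mol; its middle eight tenths run from +3.7 kcal/mol to +6.3 kcal/mol: this step lies inside that span. For a next step of this class computed alike: add the class's median to the barrier at B3LYP-D3(BJ)/def2-SVP and allow for 1.5 kcal/mol: so near the sum came to the barrier at B3LYP-D3(BJ)/def2-TZVP in eight of ten or more of these steps. Tried on this step: 12.8 kcal/mol expected, 12.1 kcal/mol found at B3LYP-D3(BJ)/def2-TZVP: off by 0.7 kcal/mol, inside the allowance.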